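The bonds to make and break come from `COC(=O)C[N+:1](=[CH2:2])[B-:9](F)(F)[CH2:6]/[CH:8]=[CH:3]/C>>COC(=O)C[N:1]([CH2:2][C@@H:3](C)[CH:8]=[CH2:6])[B:9](F)F`: C3-C2 forms, C6-B9 breaks. C2 is the imine carbon; C3 carries the methyl group. Along the three carbons the double bond moves: C8-C6 rises to a double bond, and C3-C8 drops to a single bond. N1-C2 drops to a single bond too. B9 keeps its two fluorines and stays on N1. The ester arm on N1 stays untouched. The formal charges on N1 and B9 are gone in the product. The step drawn here, read from left to right, is a transfer of the allyl group from boron to the imine carbon within the adduct of an allylborane with an imine, over a ring of six, giving an aminoborane. At the transition state the reacting atoms form a ring of six, in a chair.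

How high is that saddle point? How many correct numbers can I call its barrier? Which kind of energy moves it, and which way? From where do I count? I take these in turn and commit to each number before the next.

One convention now: unless the sentence names something else, read every energy as electronic energy at ωB97M-V/def2-TZVP on geometries from B3LYP-D3(BJ)/def2-SVP in the gas phase and every barrier as measured from the reactant at its lowest located minimum. I commit to the saddle point first. The calculation gives a barrier of 6.9 kcal/mol in electronic energy above the reactant at its lowest located minimum at ωB97M-V/def2-TZVP//B3LYP-D3(BJ)/def2-SVP in the gas phase.

Now I go one term at a time. Next comes a barrier of 7.2 kcal/mol in electronic energy with zero-point energy above the reactant at its lowest located minimum at ωB97M-V/def2-TZVP//B3LYP-D3(BJ)/def2-SVP in the gas phase. Enthalpy is my next stop. The enthalpy of activation is the heat taken up on going from the reactant to the saddle point at constant pressure. Here I write a barrier of 6.4 kcal/mol in enthalpy above the reactant at its lowest located minimum at ωB97M-V/def2-TZVP//B3LYP-D3(BJ)/def2-SVP in the gas phase. At B3LYP-D3(BJ)/def2-SVP in the gas phase, enthalpy in place of electronic energy moves the barrier, counted from the reactant at its lowest located minimum, by 0.5 kcal/mol: the two values count as about the same.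

Free energy comes after that. Computed, the saddle point has a barrier of 8.6 kcal/mol in free energy (harmonic, 1 atm) above the reactant at its lowest located minimum at ωB97M-V/def2-TZVP//B3LYP-D3(BJ)/def2-SVP in the gas phase. At B3LYP-D3(BJ)/def2-SVP in the gas phase, free energy (harmonic, 1 atm) in place of electronic energy raises the barrier, counted from the reactant at its lowest located minimum, by 1.7 kcal/mol. The treatment of low modes is the next thing I change. That leaves a barrier of 8.2 kcal/mol in free energy (low modes after Grimme, 1 atm) above the reactant at its lowest located minimum at ωB97M-V/def2-TZVP//B3LYP-D3(BJ)/def2-SVP in the gas phase. At B3LYP-D3(BJ)/def2-SVP in the gas phase, free energy (low modes after Grimme, 1 atm) in place of electronic energy raises the barrier, counted from the reactant at its lowest located minimum, by 1.3 kcal/mol. Last among the kinds is the standard state. I now have a barrier of 8.6 kcal/mol in free energy (harmonic, 1 M) above the reactant at its lowest located minimum at ωB97M-V/def2-TZVP//B3LYP-D3(BJ)/def2-SVP in the gas phase. Beside it stands a barrier of 8.2 kcal/mol in free energy (low modes after Grimme, 1 M) above the reactant at its lowest located minimum at ωB97M-V/def2-TZVP//B3LYP-D3(BJ)/def2-SVP in the gas phase.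

Now the starting point of the count. So far my zero has been the one my convention names. Another zero stands at the reactant end of the path, and the minimum there gives a barrier of 6.8 kcal/mol in electronic energy above the minimum at the reactant end of the path at ωB97M-V/def2-TZVP//B3LYP-D3(BJ)/def2-SVP in the gas phase.

Now where the step leads. The step has a reaction energy that comes to -26.7 kcal/mol in electronic energy between the minima at the two ends of the path at ωB97M-V/def2-TZVP//B3LYP-D3(BJ)/def2-SVP in the gas phase. It has a reaction energy that comes to -24.3 kcal/mol in electronic energy between the minima at the two ends of the path at B3LYP-D3(BJ)/def2-SVP in the gas phase.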